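Notes to self, starting from what sits at the reacting atoms of `[CH3:9][OH:1].CCC[C@@H](C)[CH:7]=[O:2]>>[CH2:9]=[O:1].CCC[C@@H](C)[CH2:7][OH:2]`. On the left, C9 carries O1 and otherwise only hydrogens, among them H9, and H1 sits on O1. C7 is the aldehyde carbon, doubly bonded to O2 with one hydrogen of its own, and the carbon next to it bears a methyl group and a propyl group.

As drawn, from left to right, this step is an uncatalysed transfer of two hydrogens from an alcohol to a carbonyl group.

Reading the two sides against each other: H9-C9 breaks and H9-C7 forms, O1-H1 breaks and H1-O2 forms. On the drawing, C9-O1 rises to a double bond and C7-O2 drops to a single bond.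

The forecaster pictured both hydrogens moving at once in one cyclic arrangement. It reasoned that H9 would go over as a hydride-like hydrogen between two carbons poor at holding a partial charge. The forecaster expected the bond at C9 to stretch substantially before any compensating bond at C7 developed. The passage of H1 between the oxygens should be easier, but the forecaster judged that it would not rescue the carbon part. The forecaster concluded that the carbon part would set the height of the barrier. For the overall energy, the forecaster reasoned that alkyl groups would stabilise a carbonyl group beyond what they do for an alcohol. Making the unsubstituted carbonyl at the expense of a branched one should therefore cost energy.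

From here on, energies are given in electronic energy at ωB97M-V/def2-TZVP//B3LYP-D3(BJ)/def2-SVP in the gas phase, unless something else is named, and a barrier is counted from the separated molecules. For the climb itself the calculation gives a barrier of 30.8 kcal/mol in electronic energy above the separated molecules at ωB97M-V/def2-TZVP//B3LYP-D3(BJ)/def2-SVP in the gas phase. The blind forecast of 40.0 kcal/mol for the barrier in electronic energy above the separated molecules at ωB97M-V/def2-TZVP//B3LYP-D3(BJ)/def2-SVP in the gas phase came out 9.2 kcal/mol too high.

Now the other zero. The same saddle point carries a barrier of 38.3 kcal/mol in electronic energy above the complex of the two partners at ωB97M-V/def2-TZVP//B3LYP-D3(BJ)/def2-SVP in the gas phase. Counted from the complex of the two partners the barrier in electronic energy at B3LYP-D3(BJ)/def2-SVP in the gas phase is 11.4 kcal/mol higher than counted from the separated molecules. Keep basis-set superposition in mind: with a double-zeta basis, partners that sit close use each other's basis functions, so the complex and the saddle point both come out a few kcal/mol too low relative to the separated molecules.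

Next, the same geometries at other levels. On the geometries optimised at B3LYP-D3(BJ)/def2-SVP, the saddle point's and those of the minima on both sides, the barrier in electronic energy above the separated molecules in the gas phase comes to 22.2 kcal/mol at B3LYP-D3(BJ)/def2-SVP, 29.3 kcal/mol at B3LYP/6-31G(d), 23.5 kcal/mol at PBE0-D3(BJ)/def2-TZVP, 30.3 kcal/mol at ωB97X-D/6-311+G(d,p) and 30.8 kcal/mol at ωB97M-V/def2-TZVP. Taken one at a time, in electronic energy in the gas phase, the change from B3LYP-D3(BJ)/def2-SVP to B3LYP/6-31G(d)//B3LYP-D3(BJ)/def2-SVP raises the barrier, counted from the separated molecules, by 7.1 kcal/mol. Likewise, in electronic energy in the gas phase, the change from B3LYP-D3(BJ)/def2-SVP to PBE0-D3(BJ)/def2-TZVP//B3LYP-D3(BJ)/def2-SVP raises the barrier, counted from the separated molecules, by 1.3 kcal/mol. Third of the shifts: in electronic energy in the gas phase, the change from B3LYP-D3(BJ)/def2-SVP to ωB97X-D/6-311+G(d,p)//B3LYP-D3(BJ)/def2-SVP raises the barrier, counted from the separated molecules, by 8.1 kcal/mol.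

Now where the step leads. The path has a reaction energy in electronic energy between the minima at the two ends of the path at ωB97M-V/def2-TZVP//B3LYP-D3(BJ)/def2-SVP in the gas phase that comes to 9.2 kcal/mol. It also has a reaction energy in electronic energy between the minima at the two ends of the path at B3LYP-D3(BJ)/def2-SVP in the gas phase that comes to 9.6 kcal/mol. The step carries a reaction energy in electronic energy between the separate, relaxed molecules of the two sides at ωB97M-V/def2-TZVP//B3LYP-D3(BJ)/def2-SVP in the gas phase that comes to 5.6 kcal/mol. The blind forecast of 6.0 kcal/mol for the reaction energy in electronic energy between the separate, relaxed molecules of the two sides at ωB97M-V/def2-TZVP//B3LYP-D3(BJ)/def2-SVP in the gas phase came out 0.4 kcal/mol too high, which counts as a hit.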